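`C[N+:6](=[CH2:1])[CH2-:5].c1coc([C:8]#[CH:7])n1`

Five atoms make up the ring in which the bonds change: C1, N6 and C5 of `C=[N+]([CH2-])C`, and C7 and C8 of the alkyne `C#Cc1ncco1`. The step is drawn as `C[N+:6](=[CH2:1])[CH2-:5].c1coc([C:8]#[CH:7])n1>>C[N:6]1[CH2:1][CH:7]=[C:8](c2ncco2)[CH2:5]1`. Two bonds form, C1-C7 and C5-C8, and the three-atom chain and the alkyne become one five-membered ring.

What is changed between the two reactions? One group. In the hydrogen member C1 is a methylene end, carrying two hydrogens. In the vinyl member one of these hydrogens gives way to a vinyl group, as in `C=C/[CH:1]=[N+:6](\[CH2-:5])C`, and the alkyne stays as it was. The new group stands directly on C1, an atom that gains a bond in the step. What happens to the barrier? Which forming bond responds at the transition state, C1-C7 on the substituted carbon, C5-C8 at the other end, or both? And what happens to the charges?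

Start with the barrier. Unless the sentence names something else, read every energy as electronic energy at ωB97M-V/def2-TZVP on geometries from B3LYP-D3(BJ)/def2-SVP in the gas phase and every barrier as measured from the separated molecules. In the calculation, going from the hydrogen member to the vinyl member raises the barrier in electronic energy above the separated molecules at ωB97M-V/def2-TZVP//B3LYP-D3(BJ)/def2-SVP in the gas phase by 1.6 kcal/mol, from -3.9 kcal/mol to -2.3 kcal/mol. The method behind the geometries gives a pair of its own: the barrier in electronic energy above the separated molecules at B3LYP-D3(BJ)/def2-SVP in the gas phase for the vinyl member, -3.9 kcal/mol, is higher than that for the hydrogen member, -7.1 kcal/mol.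

Now to the transition states. The charges are IAO charges and the bond orders are of Wiberg's kind, in the IAO basis, at B3LYP-D3(BJ)/def2-SVP. On their place along the path, the transition state is early in both members.

Which bond does the change reach? The vinyl group stands on C1. The bond to ask about next is C1-C7. C1-C7 at the transition state of the hydrogen member, 2.47 Å, is longer than that bond at the transition state of the vinyl member, 2.36 Å. Does the other end of the ring stay as it was? C5 is separated from C1 by N6. For C5-C8, C5-C8 at the transition state of the hydrogen member, 2.70 Å, is longer than that bond at the transition state of the vinyl member, 2.50 Å.

How do the two new bonds stand within each member? C5-C8 at the transition state of the hydrogen member, 2.70 Å, is longer than C1-C7, 2.47 Å, and C1-C7 at the transition state of the vinyl member, 2.36 Å, is shorter than C5-C8, 2.50 Å.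

What charge sits on C1 and C5? The charge on C1 at the transition state of the vinyl member, -0.12 e, is more positive than that at the transition state of the hydrogen member, -0.31 e. At C5, the charge on C5 at the transition state of the vinyl member, -0.26 e, is more positive than that at the transition state of the hydrogen member, -0.30 e. On the alkyne side, the two members are about the same in the charge on C7 and the charge on C8, all at the transition state.

Both reactions end in a five-membered ring with a double bond between C7 and C8. Where does each step end in energy? As computed, the reaction energy in electronic energy between the separate, relaxed molecules of the two sides at ωB97M-V/def2-TZVP//B3LYP-D3(BJ)/def2-SVP in the gas phase for the vinyl member, -88.5 kcal/mol, is higher than that for the hydrogen member, -93.7 kcal/mol.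

Does the C5-C8 distance at the transition state go along with the barrier here?

In this pair the lower barrier in electronic energy above the separated molecules at ωB97M-V/def2-TZVP//B3LYP-D3(BJ)/def2-SVP in the gas phase goes with the longer C5-C8 distance at the transition state.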